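What barrier and what reaction energy does each of four levels of theory give for the step below, and how far does each level stand from the level of the geometry?

In the alkene `CC[C:4](C=O)=[CH2:2]`, C4 carries an ethyl group and an aldehyde group and is double-bonded to C2, a methylene end with no other group on it. In the nitrile sulfide `[CH:6]#[N+:1][S-:3]`, C6 carries one hydrogen and is triple-bonded to N1, which is bonded to S3; the formal positive charge is on N1 and the formal negative charge on S3. The step as drawn is `[CH:6]#[N+:1][S-:3].CC[C:4](C=O)=[CH2:2]>>CC[C@@:4]1(C=O)[CH:6]=[N:1][S:3][CH2:2]1`. C6-C4 and S3-C2 are the two new bonds, C4-C2 drops to a single bond, and C6-N1 is drawn double in the product. The product has a five-membered ring of C4, C6, N1, S3 and C2, and C4 keeps its ethyl and aldehyde groups. As drawn, from left to right, this step is a 1,3-dipolar cycloaddition of a nitrile sulfide to an alkene.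

The saddle point, which has the aldehyde's carbonyl group s-trans to the reacting C4-C2 double bond, and the minima on both sides were optimised at B3LYP-D3(BJ)/def2-SVP; every other level here is a single point on those structures. How high is the barrier at the geometry's own level, and what happens to that number at the other three?

Unless something else is named, an energy here is an electronic energy at B3LYP-D3(BJ)/def2-SVP in the gas phase, and a barrier is counted from the separated molecules. For this step the calculation gives a 2.0 kcal/mol barrier in electronic energy above the separated molecules at B3LYP-D3(BJ)/def2-SVP in the gas phase. Beside it stands a reaction energy of -40.4 kcal/mol in electronic energy between the separate, relaxed molecules of the two sides at B3LYP-D3(BJ)/def2-SVP in the gas phase.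

The other levels come one after another, beginning with the one that keeps the basis set of the geometry's own level. Its single points yield a 5.9 kcal/mol barrier in electronic energy above the separated molecules at ωB97X-D/def2-SVP//B3LYP-D3(BJ)/def2-SVP in the gas phase. For the two sides of the step they yield a reaction energy of -47.1 kcal/mol in electronic energy between the separate, relaxed molecules of the two sides at ωB97X-D/def2-SVP//B3LYP-D3(BJ)/def2-SVP in the gas phase. Set against B3LYP-D3(BJ)/def2-SVP, ωB97X-D/def2-SVP//B3LYP-D3(BJ)/def2-SVP raises the barrier, counted from the separated molecules, by 3.9 kcal/mol, both in electronic energy in the gas phase.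

Which numbers belong to M06-2X/6-31G(d)? Its single points place the saddle point at a 5.3 kcal/mol barrier in electronic energy above the separated molecules at M06-2X/6-31G(d)//B3LYP-D3(BJ)/def2-SVP in the gas phase. The two sides of the step are separated by a reaction energy of -46.5 kcal/mol in electronic energy between the separate, relaxed molecules of the two sides at M06-2X/6-31G(d)//B3LYP-D3(BJ)/def2-SVP in the gas phase. Set against B3LYP-D3(BJ)/def2-SVP, M06-2X/6-31G(d)//B3LYP-D3(BJ)/def2-SVP raises the barrier, counted from the separated molecules, by 3.4 kcal/mol, both in electronic energy in the gas phase.

One level remains, and its single points arrive at a 2.3 kcal/mol barrier in electronic energy above the separated molecules at PBE0-D3(BJ)/def2-TZVP//B3LYP-D3(BJ)/def2-SVP in the gas phase. With it goes a reaction energy of -48.7 kcal/mol in electronic energy between the separate, relaxed molecules of the two sides at PBE0-D3(BJ)/def2-TZVP//B3LYP-D3(BJ)/def2-SVP in the gas phase. Set against B3LYP-D3(BJ)/def2-SVP, PBE0-D3(BJ)/def2-TZVP//B3LYP-D3(BJ)/def2-SVP moves the barrier, counted from the separated molecules, by 0.3 kcal/mol, which counts as about the same, both in electronic energy in the gas phase.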